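The bonds in question in `C[Se@@:7]([CH2:4][C:9](C(F)(F)C(F)(F)F)=[CH2:5])=[O:6]>>C[Se:7][O:6][CH2:5][C:9](C(F)(F)C(F)(F)F)=[CH2:4]` are C5-O6, which forms between the selenium-bound oxygen and the far alkene carbon, and C4-Se7, which breaks between selenium and its allylic methylene carbon. The reactant is an open-chain selenoxide. Its selenium atom, Se7, carries a methyl group, the doubly bonded oxygen O6 and the methylene carbon C4. C4 is joined to C9, the inner carbon of a terminal alkene, and C5 is the methylene end of that alkene. C9 stands between the two methylene carbons and bears a pentafluoroethyl group, the one substituent on the three-carbon allyl part. At the transition state the reacting atoms form a ring of five atoms. Alongside the two bonds named above, C5-C9 drops to a single bond, C9-C4 rises to a double bond, and Se7-O6 drops to a single bond. The product is again an open chain, and what is new in it is the link through oxygen: O6 now bears both Se7 and C5, while C4 has become the terminal methylene of the alkene.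

For this reaction's class there is a card (the numbers of one class's reactions, counted together), made from 33 reactions that we computed ourselves; as drawn, each is a [2,3]-sigmatropic rearrangement of an allylic sulfoxide or selenoxide (the Mislow-Evans type); they all start from allyl methyl selenoxide, or an allyl methyl selenoxide with a group on the middle carbon or an (E) group on the far end carbon of the allyl part. All energies here are electronic, at ωB97M-V/def2-TZVP//B3LYP-D3(BJ)/def2-SVP in the gas phase, and a barrier is measured from the minimum at the reactant end of the path. From 14.9 kcal/mol to 19.0 kcal/mol run the middle eight tenths of the card's barriers; the median of all is 16.5 kcal/mol. The card's test on itself: each member is left out in turn and given the median of the others; the mean absolute error is 1.3 kcal/mol, and 82% of the estimates lie within two kcal/mol. Made without this reaction, the estimate is 16.6 kcal/mol. The barrier that the calculation finds for this reaction is 14.9 kcal/mol. This reaction's barrier falls at the lower edge of the span of eight of ten of the card's barriers, within 0.1 kcal/mol of that end. The estimate came out 1.7 kcal/mol too high, a miss larger than the card's mean error of 1.3 kcal/mol. At the saddle point, for C5-O6 the card's middle eight tenths run from 2.06 Å to 2.15 Å, the card's estimate is 2.12 Å, the calculated length 2.05 Å; for C4-Se7 the card's middle eight tenths run from 2.42 Å to 2.60 Å, the card's estimate is 2.51 Å, the calculated length 2.41 Å.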